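Start with the groups on the drawing: `O=[C:3]=[CH:8]F.CC(C(C)C)=[C:6]=[O:1]>>C/C(C(C)C)=[C:6]1\[C@H:8](F)[C:3](=O)[O:1]1`.

As drawn, from left to right, this step is a [2+2] cycloaddition of two ketenes to a 4-alkylidene beta-lactone (the diketene type).

The left-hand molecule is a fluoroketene. Its carbon C3 carries an unlabelled oxygen by a double bond and is doubly bonded to C8 on the other side, and C8 bears one fluorine and one hydrogen. The right-hand molecule is a ketene with two alkyl groups. Its central carbon C6 is doubly bonded to O1 on one side and, on the other, to an unlabelled carbon that bears a methyl group and an isopropyl group. That carbon-carbon double bond stands on both sides of the arrow.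

Each molecule brings two atoms to the step: C3 and C8 from the fluoroketene, C6 and O1 from its partner. The two molecules use different double bonds. The fluoroketene uses its carbon-carbon double bond and keeps its carbonyl group, while its partner uses its carbon-oxygen double bond and keeps its carbon-carbon double bond.

Two bonds form. C8-C6 joins the carbon bearing fluorine to the central carbon of the partner, and C3-O1 joins the carbonyl carbon of the fluoroketene to the partner's oxygen. C8-C3 drops to a single bond, and C6-O1 drops to a single bond.

New in the product is a four-membered ring of C6, C8, C3 and O1. C8 is now a stereocentre with its fluorine and hydrogen, C3 bears the ring oxygen beside its carbonyl oxygen, and C6 carries the alkylidene double bond outside the ring.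

Barriers from the separated molecules, in electronic energy, in the gas phase, on geometries optimised at B3LYP-D3(BJ)/def2-SVP.

17.2 kcal/mol at B3LYP/def2-SVP, 12.3 kcal/mol at B3LYP-D3(BJ)/def2-SVP: this step's barrier moves by -4.9 kcal/mol between the two.

Among the 266 steps of its class computed alike the median move is -6.1 kcal/mol; between -7.6 kcal/mol and -4.8 kcal/mol lie eight of ten: this step lies inside that span.

The barrier at B3LYP/def2-SVP with the class's median added came within 1.5 kcal/mol of the barrier at B3LYP-D3(BJ)/def2-SVP in eight of ten or more of these steps: allow for as much on a next step of the class.

Tried on this step: 11.1 kcal/mol expected, 12.3 kcal/mol found at B3LYP-D3(BJ)/def2-SVP: off by 1.2 kcal/mol, inside the allowance.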